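`CC(=O)[N-:1]/[N+:2](C)=[N:6]/C.C[C:4](CC#N)=[CH2:7]`

The three-nitrogen reactant `CC(=O)[N-:1]/[N+:2](C)=[N:6]/C` carries an acetyl group on its terminal nitrogen N1, which bears the formal negative charge, and methyl groups on N2 and N6, with the formal positive charge on N2. Each alkene has an unsubstituted methylene end, C7, and a carbon C4 that carries a methyl group and one further group. That group is the one change: a cyanomethyl group in `C[C:4](CC#N)=[CH2:7]` and a methoxy group in `CO[C:4](C)=[CH2:7]`. It sits on an atom that gains a bond: the oxygen of the methoxy group is bonded straight to C4, whereas a methylene stands between C4 and the cyano group. Two bonds form, N6-C4 and N1-C7, while N6-N2 and C4-C7 each drop to a single bond. The product `CC(=O)N1C[C@](C)(CC#N)N(C)N1C` has a five-membered ring.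

The forecaster reasoned that the acetyl group would pull electron density out of the three-nitrogen reactant. It reasoned that the alkene's ability to donate electrons would then govern the pairing. The forecaster expected positive character to build at C4 in the transition state. The forecaster thought the oxygen lone pair of the methoxy member would raise the alkene's filled orbital and would stabilize that positive character. The forecaster judged that the cyano group would act only as a mild inductive withdrawer across its methylene. The forecaster concluded that the methoxy member would have the lower barrier and would lie below the other by a definite gap.

Unless something else is named, an energy here is an electronic energy at ωB97M-V/def2-TZVP on geometries from B3LYP-D3(BJ)/def2-SVP in the gas phase, and a barrier is counted from the separated molecules. The members are compared by their endo transition states, and the exo ones are left out. Endo and exo go by the alkene's methyl group here, and not by the group that is varied. The blind forecast that the methoxy member would have the lower barrier does not hold: the barrier in electronic energy above the separated molecules at ωB97M-V/def2-TZVP//B3LYP-D3(BJ)/def2-SVP in the gas phase for the cyanomethyl member, 13.6 kcal/mol, is lower than that for the methoxy member, 18.3 kcal/mol. On the size of the gap between the members, the blind forecast of 3.0 kcal/mol for the gap by which the methoxy member would lie below the other, both barriers taken in electronic energy above the separated molecules at ωB97M-V/def2-TZVP//B3LYP-D3(BJ)/def2-SVP in the gas phase, came out 7.7 kcal/mol too large. In the calculation, the barrier in electronic energy above the separated molecules at ωB97M-V/def2-TZVP//B3LYP-D3(BJ)/def2-SVP in the gas phase of the cyanomethyl member lies 4.7 kcal/mol below that of the methoxy member. For the method that supplied the geometries, the barrier in electronic energy above the separated molecules at B3LYP-D3(BJ)/def2-SVP in the gas phase for the cyanomethyl member, 5.7 kcal/mol, is lower than that for the methoxy member, 9.7 kcal/mol.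

The varied group stands on C4. The bond to ask about is N6-C4, then N1-C7 at the methylene end. Charges are IAO charges and bond orders are Wiberg bond orders in the IAO basis, at B3LYP-D3(BJ)/def2-SVP. How far has each of these two bonds come? Taken member by member, at the transition state of the methoxy member, N1-C7 and N6-C4 are about equally far along, and at the transition state of the cyanomethyl member, N1-C7 and N6-C4 are about equally far along. Across the pair, the two members are about the same in the share of its change in bond order that N6-C4 has made, the share of its change in bond order that N1-C7 has made and the charge on N1, all at the transition state. Along the path, the transition state is early in both members. The step ends in the ring, and for that end point the reaction energy in electronic energy between the separate, relaxed molecules of the two sides at ωB97M-V/def2-TZVP//B3LYP-D3(BJ)/def2-SVP in the gas phase for the methoxy member, -44.0 kcal/mol, is higher than that for the cyanomethyl member, -48.5 kcal/mol.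

The charges on the reacting atoms remain. N6 shows a charge of -0.22 e on N6 at the transition state of the methoxy member beside a charge of -0.20 e on N6 at the transition state of the cyanomethyl member. At C4, the carbon that bears the varied group, the charge on C4 at the transition state of the methoxy member, 0.22 e, is more positive than that at the transition state of the cyanomethyl member, 0.02 e. At C7, the methylene end, the charge on C7 at the transition state of the cyanomethyl member, -0.23 e, is more positive than that at the transition state of the methoxy member, -0.29 e. Does the charge on C7 at the transition state go along with the barrier here?

In this pair the lower barrier in electronic energy above the separated molecules at ωB97M-V/def2-TZVP//B3LYP-D3(BJ)/def2-SVP in the gas phase goes with the less negative charge on C7 at the transition state.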